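Reading the drawing of `C[C@H:8](CC(N)=O)[OH:5]>>C[C:8](CC(N)=O)=[O:5].[H][H]`: C8 carries a methyl group, the hydrogen H8, the hydroxyl oxygen O5 and a methylene group, and that methylene is joined to a primary amide. The bonds that change in this step: a hydrogen-hydrogen bond forms, a carbon-hydrogen bond breaks, a hydrogen-oxygen bond breaks and a carbon-oxygen single bond becomes a double bond; the members of its class, steps that start from one molecule, drawn from two public data sets and recomputed here, share this pattern. The class takes in which changing bonds share an atom and leaves out all else in a structure; in size the members go up to 9 non-hydrogen atoms. The reactant is one molecule holding a secondary alcohol and a primary amide, and C8, the alcohol carbon, is a stereocentre as drawn. O5 carries H5 and has C8 as its other neighbour. The amide carbon stands two bonds from C8, across the methylene. C8-H8 breaks and O5-H5 breaks, H8-H5 is the new bond, and C8-O5 rises to a double bond. The products are two molecules: a beta-keto amide, in which C8 now bears the methyl group, the methylene group and a doubly bonded O5, and dihydrogen, made of H8 and H5. At the saddle point C8, H8, H5 and O5 make up a ring of four atoms. The geometries come from B3LYP-D3(BJ)/def2-SVP; the barriers, electronic energies in the gas phase, count from the minimum at the reactant end of the path. This step's barrier is 87.0 kcal/mol at M06-2X/def2-TZVP and 85.5 kcal/mol at ωB97M-V/def2-TZVP: it moves by -1.5 kcal/mol. That move has a median of -1.8 kcal/mol in its class (106 steps computed alike) and runs from -2.7 kcal/mol to -1.4 kcal/mol in eight of ten: this step lies inside that span. For a next step of this class computed alike, add the class's median to its barrier at M06-2X/def2-TZVP and allow 0.9 kcal/mol either way for the barrier at ωB97M-V/def2-TZVP: in the class itself that held for eight of ten or more of the steps. With nothing added this step's barriers at M06-2X/def2-TZVP and at ωB97M-V/def2-TZVP lie 1.5 kcal/mol apart; the sum with the median, 85.2 kcal/mol, is 0.3 kcal/mol off, within the allowance. The 106 steps counted include this step.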